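`CC(C)/[CH:3]=[S+:9]/[O-:7].Clc1ccc([C:2]#[CH:1])cc1>>CC(C)[C@@H:3]1[S:9][O:7][CH:1]=[C:2]1c1ccc(Cl)cc1`

`CC(C)/[CH:3]=[S+:9]/[O-:7].CC(C)(C)[C:2]#[CH:1]>>CC(C)[C@H:3]1[S:9][O:7][CH:1]=[C:2]1C(C)(C)C`

One class holds both reactions shown: taken from left to right as drawn, either one is a 1,3-dipolar cycloaddition of a sulfine (a thiocarbonyl oxide) to an alkyne.

The single change between the two reactions is the group on C2: a 4-chlorophenyl group in the 4-chlorophenyl member, a tert-butyl group in the tert-butyl member. The left-hand side of each reaction holds two molecules. One is the same sulfine in both members: C3 carries a hydrogen and an isopropyl group and is double-bonded to S9, and S9, drawn with a positive charge, is bonded to O7, drawn with a negative charge. The other is a terminal alkyne, with the triple bond C2-C1 and a hydrogen on C1. The right-hand side of each reaction holds one molecule, a neutral five-membered ring of C3, S9, O7, C1 and C2. Two bonds are new there, C3-C2 and O7-C1, and they close the ring. The C3-S9 bond drops to a single bond. The C2-C1 triple bond of the left-hand side is a double bond on the right-hand side. The formal charges on S9 and O7 are gone. In both members the changed group sits directly on C2, an atom whose bonds change: on the left-hand side it is attached to an alkyne carbon, on the right-hand side to a ring carbon that also carries the new bond to C3. The atom attached to C2 is a benzene ring carbon in the 4-chlorophenyl member, with the chlorine para to it, and a quaternary carbon in the tert-butyl member.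

Reactants and products keep their gas-phase structures, and the solvent model is applied to these in a single-point calculation; the level B3LYP-D3(BJ)/def2-SVP and electronic energy are common to the four reaction energies; right-hand side less left-hand side, taken between the separate, relaxed molecules of the two sides: that is either member's reaction energy; which member has the lower, that is the more negative, reaction energy is said only for differences above 1.0 kcal/mol.

The 4-chlorophenyl member has a reaction energy of -65.9 kcal/mol in the gas phase, the tert-butyl member one of -62.8 kcal/mol: a difference of 3.1 kcal/mol, and the 4-chlorophenyl member lies lower.

In a conductor-like polarizable continuum model of toluene the reaction energy of the 4-chlorophenyl member is -63.5 kcal/mol and that of the tert-butyl member -60.1 kcal/mol; the two differ by 3.4 kcal/mol, with the 4-chlorophenyl member the lower.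

The difference, the tert-butyl member's reaction energy less the 4-chlorophenyl member's, is itself a reaction energy: that of a formal exchange, the tert-butyl member's reaction run forwards and the 4-chlorophenyl member's run backwards.

The step from the gas phase to the conductor-like model of toluene changes the reaction energy of the 4-chlorophenyl member by +2.4 kcal/mol and that of the tert-butyl member by +2.7 kcal/mol; the difference reads +3.1 kcal/mol in the gas phase and +3.4 kcal/mol in the conductor-like model of toluene and so changes by 0.3 kcal/mol.

Within the class (566 counted pairs from 461 reactions), this change of medium shifts a reaction energy by 2.5 kcal/mol and the difference within a pair by 0.3 kcal/mol, median sizes; in eight pairs out of ten the difference changes by at most 0.5 kcal/mol; of 435 pairs with a lower member in the gas phase, that member is still the lower in the conductor-like model of toluene in 422, the other one in none, and the call is too close in 13; this pair is part of that count.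

If the pair is a new one of this class, the difference in the gas phase is kept as the estimate in the conductor-like model of toluene, with 0.5 kcal/mol either way covering eight cases out of ten; in 422 of the 435 ranked pairs the lower member stays the same; single reaction energies are shifted at least twice as much, 2.5 kcal/mol against 0.3 kcal/mol in the median; what is measured is the change of medium, not the error of the continuum model.

Held against that rule, this pair's difference changes by 0.3 kcal/mol, within the rule's 0.5 kcal/mol; the 4-chlorophenyl member stays the lower member, in the gas phase and in the conductor-like model of toluene.

How often such an estimate holds was counted on some computed cases of the class; for further cases it may hold less often.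

The def2-SVP basis is too small for the bonds of oxidised sulfur. B3LYP-D3(BJ)/def2-SVP puts the gas-phase reaction energies too low: on the same geometries ωB97M-V/def2-TZVP gives -52.4 kcal/mol for the 4-chlorophenyl member and -49.6 kcal/mol for the tert-butyl member.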